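`C=[N:7][C:5](C)(C(N)=O)[O:6][CH3:2]`

Take the bonds C2-N7, C2-O6, N7-C5 and C5-O6 in `C=[N:7][C:5](C)(C(N)=O)[O:6][CH3:2]>>C=[N:7][CH3:2].C[C:5](C(N)=O)=[O:6]`: which of them have to be made, and which broken? The steps of one class all share one pattern of changing bonds between the same elements; in this step a carbon-nitrogen bond forms, a carbon-nitrogen bond breaks, a carbon-oxygen bond breaks and a carbon-oxygen single bond becomes a double bond; the members are steps that start from one molecule, taken from two public data sets and computed anew. For the class it counts which bonds change and which of them share an atom, nothing else in the molecule; no member has more than 10 non-hydrogen atoms. Now look at the reactant, an open-chain molecule. C5 carries four different groups: a methyl group, a primary amide group, the oxygen O6 and the nitrogen N7. O6 carries the methyl carbon C2, and the two make up a methoxy group on C5. N7 is an imine nitrogen, with a single bond to C5 and a double bond to a methylene carbon. What happens to C2? It changes partner: C2-N7 forms and C2-O6 breaks. Does C5 keep its nitrogen? No: N7-C5 breaks, and C5-O6 rises to a double bond. At the saddle point C2, O6, C5 and N7 form a ring of four atoms. One molecule gives two. In the new imine, N7 bears C2 as a methyl group beside its methylene carbon; in the new ketone, C5 bears O6 as its carbonyl oxygen, next to the methyl group and the amide group. Both barriers are electronic energies in the gas phase, counted from the minimum at the reactant end of the path, on geometries from B3LYP-D3(BJ)/def2-SVP. This step's barrier is 64.9 kcal/mol at B3LYP/def2-SVP and 64.6 kcal/mol at B3LYP-D3(BJ)/def2-SVP: it moves by -0.3 kcal/mol. Among the 128 steps of its class computed alike the median move is -0.9 kcal/mol; between -2.0 kcal/mol and -0.4 kcal/mol lie eight of ten: this step lies over the upper end of that span. Here the allowance outweighs the class's median move, -0.9 kcal/mol; what carries over to a next step computed alike is the barrier at B3LYP/def2-SVP plus the class's median, with an allowance of 1.1 kcal/mol, as an estimate of the barrier at B3LYP-D3(BJ)/def2-SVP: in the class itself that held for eight of ten or more of the steps. If nothing is added, this step's barrier at B3LYP/def2-SVP is 0.3 kcal/mol off the one at B3LYP-D3(BJ)/def2-SVP; once the median is added the distance is 0.6 kcal/mol (the sum: 64.0 kcal/mol): within the allowance; here the barrier at B3LYP/def2-SVP taken as it is lies nearer than the sum; the allowance is the greater distance from the median to an end of the span, so a step past the end nearer the median may still lie within it. This step is one of the 128 steps counted.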